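The forecaster could see the structures, the bonds that change, the level and the medium; it could see no number of the calculation. The step as drawn is `Fc1ccc([N:4]=[N+:3]=[N-:5])cc1.CC(=O)OC[C:7]#[C:9]C>>CC(=O)OC[c:7]1[n:4](-c2ccc(F)cc2)[n:3][n:5][c:9]1C`. As drawn, from left to right, this step is a 1,3-dipolar cycloaddition of an azide to an alkyne. Partner A is `[N-:5]=[N+:3]=[N:4]c1ccc(F)cc1`, which bears N3, N4 and N5, and partner B is `C[C:9]#[C:7]COC(C)=O`, which bears C7 and C9.

Which bonds are at stake? In the drawn product N4 is bonded to C7 and N5 to C9, and those two bonds form. N4 carries the fluorophenyl ring, C7 the methylene end that leads to the ester group, and C9 a methyl group.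

What barrier would a forecaster put on this? The forecaster reasoned that neither alkyne substituent activated the triple bond strongly. It concluded that the barrier would get no help from them.

What lengths should the two forming bonds have? The forecaster expected them to come out close to each other. The forecaster argued that the ester chain would mildly withdraw electron density from C7. It took that to make C7 the better acceptor end (probably mistakenly, as such a group tends to make the far carbon, C9, the better acceptor), and so expected N4-C7 to be the shorter of the two.

And the look of the transition state? The forecaster pictured the alkyne as only partly bent and judged the transition state to be central.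

Now the calculation, and first the question of how high the path climbs. What follows is electronic energy at ωB97M-V/def2-TZVP on geometries from B3LYP-D3(BJ)/def2-SVP in the gas phase, with each barrier counted from the separated molecules, wherever nothing else is named. The step as a whole carries a reaction energy that comes to -73.2 kcal/mol between the separate, relaxed molecules of the two sides, in electronic energy at ωB97M-V/def2-TZVP//B3LYP-D3(BJ)/def2-SVP in the gas phase. The saddle point has a single imaginary frequency of 397i cm-1, and the path has a single stage. In the calculation, keeping the structures of the saddle point and of the minima on both sides as B3LYP-D3(BJ)/def2-SVP gave them, the barrier in electronic energy above the separated molecules in the gas phase is 11.2 kcal/mol at B3LYP-D3(BJ)/def2-SVP, 20.3 kcal/mol at B3LYP/6-31G(d), 15.4 kcal/mol at PBE0-D3(BJ)/def2-TZVP, 16.7 kcal/mol at ωB97X-D/6-311+G(d,p) and 17.4 kcal/mol at ωB97M-V/def2-TZVP. The blind forecast of 27.5 kcal/mol for the barrier in electronic energy above the separated molecules at ωB97M-V/def2-TZVP//B3LYP-D3(BJ)/def2-SVP in the gas phase came out 10.1 kcal/mol too high.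

What does reaching the saddle point cost each partner? The electronic distortion energy of partner A at B3LYP-D3(BJ)/def2-SVP in the gas phase, 20.3 kcal/mol, is larger than that of partner B, 10.5 kcal/mol. Next comes an electronic interaction energy of -19.5 kcal/mol between the two distorted partners at the transition state at B3LYP-D3(BJ)/def2-SVP in the gas phase.

How do the frontier orbitals of the two partners stand? The gap from the HOMO of partner A to the LUMO of partner B at B3LYP-D3(BJ)/def2-SVP, 6.6 eV, is larger than the gap from the HOMO of partner B to the LUMO of partner A at B3LYP-D3(BJ)/def2-SVP, 5.9 eV.

What of the forming bonds themselves? The optimised structure has N4-C7 measuring 2.26 Å at the transition state. The forecast of 2.20 Å for N4-C7 came out 0.06 Å too short, which counts as a hit. The other forming bond shows N5-C9 measuring 2.11 Å. The forecast of 2.25 Å for N5-C9 came out 0.14 Å too long, which counts as a hit. But the forecast that N4-C7 would be the shorter of the two does not hold: it is the longer. The product structure has N4-C7 measuring 1.37 Å at the product end of the path and N5-C9 measuring 1.37 Å.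

That leaves the look of the transition state. The charges are IAO charges and the bond orders are of Wiberg's kind, in the IAO basis, at B3LYP-D3(BJ)/def2-SVP. The new bonds show an N4-C7 bond order of 0.24 at the transition state and an N5-C9 bond order of 0.32. The old multiple bonds show an N3-N5 bond order of 2.10 and a C7-C9 bond order of 2.44. Here N4-C7 stands at 20% of its change in bond order, and N5-C9 stands at 24% of its change in bond order. The calculation assigns a synchronicity of 0.90 at the transition state. On average the two forming bonds stand at 22% of their change in bond order at the transition state. The blind forecast that the transition state would be central does not hold: this is an early transition state.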